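`CC[B:5](CC)[CH2:2]/[CH:8]=[CH:6]/C`

Boron B5 carries two ethyl groups and is bonded to C2, a methylene end. C2 is joined to C8, and C8 holds a double bond to C6, which bears a methyl group. The reaction as drawn is `CC[B:5](CC)[CH2:2]/[CH:8]=[CH:6]/C>>CC[B:5](CC)[C@@H:6](C)[CH:8]=[CH2:2]`. B5-C6 forms and B5-C2 breaks. C2-C8 rises to a double bond and C8-C6 drops to a single bond.

The step drawn here, read from left to right, is a 1,3-borotropic shift of an allylboron compound.

How high should the climb be? The forecaster pictured one cyclic transition state in which the empty orbital on boron would overlap C2 and C6 at once. It reasoned that no bond would be fully broken before the new one formed. It expected the empty orbital to make the migration easy.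

Which end of the step should lie lower? The forecaster reasoned that a disubstituted internal alkene would give way to a terminal one at some cost. It mistakenly thought the move of boron from a primary to a secondary carbon would pay a little of that back, though boron in fact prefers the less hindered primary carbon. It judged that the alkene term would outweigh that supposed gain and expected the product to lie above the reactant.

What height does the calculation reach? The setting, unless another is named: electronic energy, ωB97M-V/def2-TZVP//B3LYP-D3(BJ)/def2-SVP, the gas phase, with a barrier measured from the reactant at its lowest located minimum. The saddle point stands at a barrier of 11.8 kcal/mol in electronic energy above the reactant at its lowest located minimum at ωB97M-V/def2-TZVP//B3LYP-D3(BJ)/def2-SVP in the gas phase. The blind forecast of 14.0 kcal/mol for the barrier in electronic energy above the reactant at its lowest located minimum at ωB97M-V/def2-TZVP//B3LYP-D3(BJ)/def2-SVP in the gas phase lies 2.2 kcal/mol over the calculated value.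

What does the kind of energy do to this height? The first stop is a barrier of 13.3 kcal/mol in electronic energy with zero-point energy above the reactant at its lowest located minimum at ωB97M-V/def2-TZVP//B3LYP-D3(BJ)/def2-SVP in the gas phase. Next comes a barrier of 12.3 kcal/mol in enthalpy above the reactant at its lowest located minimum at ωB97M-V/def2-TZVP//B3LYP-D3(BJ)/def2-SVP in the gas phase. The harmonic treatment then yields a barrier of 15.8 kcal/mol in free energy (harmonic, 1 atm) above the reactant at its lowest located minimum at ωB97M-V/def2-TZVP//B3LYP-D3(BJ)/def2-SVP in the gas phase. The treatment of low modes after Grimme gives each vibration an entropy between that of a harmonic oscillator and that of a free rotor, the softer the vibration, the closer to the rotor, while zero-point energy and enthalpy stay harmonic. This treatment yields a barrier of 14.8 kcal/mol in free energy (low modes after Grimme, 1 atm) above the reactant at its lowest located minimum at ωB97M-V/def2-TZVP//B3LYP-D3(BJ)/def2-SVP in the gas phase. With the other standard state, the harmonic count stands at a barrier of 15.8 kcal/mol in free energy (harmonic, 1 M) above the reactant at its lowest located minimum at ωB97M-V/def2-TZVP//B3LYP-D3(BJ)/def2-SVP in the gas phase. The low-mode count stands at a barrier of 14.8 kcal/mol in free energy (low modes after Grimme, 1 M) above the reactant at its lowest located minimum at ωB97M-V/def2-TZVP//B3LYP-D3(BJ)/def2-SVP in the gas phase.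

From where is the climb counted? The path itself offers a starting point of its own, and from there the climb is a barrier of 11.0 kcal/mol in electronic energy above the minimum at the reactant end of the path at ωB97M-V/def2-TZVP//B3LYP-D3(BJ)/def2-SVP in the gas phase.

Where does the step lead? The step has a 3.4 kcal/mol reaction energy in electronic energy between the reactant and the product, each at its lowest located minimum at ωB97M-V/def2-TZVP//B3LYP-D3(BJ)/def2-SVP in the gas phase. The path shows a 2.9 kcal/mol reaction energy in electronic energy between the minima at the two ends of the path at ωB97M-V/def2-TZVP//B3LYP-D3(BJ)/def2-SVP in the gas phase. The calculation also reports a 3.6 kcal/mol reaction energy in electronic energy between the minima at the two ends of the path at B3LYP-D3(BJ)/def2-SVP in the gas phase. The blind forecast of 2.0 kcal/mol for the reaction energy in electronic energy between the reactant and the product, each at its lowest located minimum at ωB97M-V/def2-TZVP//B3LYP-D3(BJ)/def2-SVP in the gas phase lies 1.4 kcal/mol under the calculated value and counts as a hit.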